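The question is which bonds change in the reaction `Brc1ccc([CH2:3][OH:6])cc1.C1CC[C:1](=[O:2])C1>>Brc1ccc([CH:3]=[O:6])cc1.C1CC[CH:1]([OH:2])C1`, and what barrier the calculation gives for this step.

The step drawn here, read from left to right, is an uncatalysed transfer of two hydrogens from an alcohol to a carbonyl group.

Four bonds to hydrogen have to be made or broken: H3-C1 forms, H6-O2 forms, H3-C3 breaks and O6-H6 breaks. Between the heavy atoms, C3-O6 rises to a double bond and C1-O2 drops to a single bond. H3 passes from C3 to C1, carbon to carbon, and H6 passes from O6 to O2, oxygen to oxygen.

The alcohol is a benzyl alcohol: a benzene ring carries a bromine atom and, para to it, the carbon C3. In this molecule C3 bears the benzene ring, O6, H3 and a second hydrogen, which stays on C3 as drawn. O6 bears C3 and H6, which makes H6 the hydroxyl hydrogen and H3 a benzylic one. The bromine atom keeps its place on the benzene ring.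

The carbonyl partner is cyclopentanone, a ring of five carbons. C1 is its carbonyl carbon, with two ring methylene groups as neighbours and O2 doubly bonded to it. O2 bears nothing else.

New in the products are an aldehyde group and a hydroxyl group. In para-bromobenzaldehyde, C3 bears the benzene ring, one hydrogen and the doubly bonded O6. In cyclopentanol, C1 bears the former H3 and O2 keeps a single bond to C1 and bears the former H6.

Gas phase, electronic energies, barriers from the separated molecules; the geometries come from B3LYP-D3(BJ)/def2-SVP.

Between B3LYP-D3(BJ)/def2-SVP and ωB97M-V/def2-TZVP this step's barrier moves by +9.4 kcal/mol: from 19.5 kcal/mol to 28.9 kcal/mol.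

The 38 steps of its class computed alike show +9.0 kcal/mol in the median for that change, eight of ten between +8.6 kcal/mol and +10.0 kcal/mol: this step lies inside that span.

A next step of this class computed alike: its barrier at B3LYP-D3(BJ)/def2-SVP plus the class's median, give or take 1.0 kcal/mol, is what to expect at ωB97M-V/def2-TZVP: it held in eight of ten or more of these steps.

Tried on this step: 28.5 kcal/mol expected, 28.9 kcal/mol found at ωB97M-V/def2-TZVP: off by 0.4 kcal/mol, inside the allowance.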